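`C/[CH:8]=[CH:1]/[CH:6]=[CH:9]/Cl.N#C[C:7]#[CH:5]`

At the saddle point the reacting atoms C8, C1, C6, C9, C5 and C7 form a ring of six. Four of them come from the chloro-substituted diene `C/[CH:8]=[CH:1]/[CH:6]=[CH:9]/Cl`, in which C8 carries a methyl group and C9 carries the chlorine atom. The other two come from the alkyne `N#C[C:7]#[CH:5]`, in which C7 carries the cyano group and C5 carries a hydrogen atom. Two bonds form: C8-C7 is a new bond, and C9-C5 is a new bond. Within the diene, C8-C1 drops to a single bond, C6-C9 drops to a single bond, and C1-C6 rises to a double bond. The triple bond of the alkyne is drawn as a double bond on the product side. The product is the cyclohexadiene `C[C@@H]1C=C[C@H](Cl)C=C1C#N`, with the methyl-bearing carbon next to the carbon that holds the cyano group.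

The saddle point and the minima on both sides were optimised at B3LYP-D3(BJ)/def2-SVP in the gas phase; every other level enters as a single point on those structures. How high is the barrier, and by how much does its value differ when another level is applied to the same structures? As a convention, energies are given in electronic energy at B3LYP-D3(BJ)/def2-SVP in the gas phase, unless something else is named, and a barrier is counted from the separated molecules.

The shifts come before the barriers themselves, and the levels are taken one functional after another. With the dispersion term left out and the basis set kept, going from B3LYP-D3(BJ)/def2-SVP to B3LYP/def2-SVP//B3LYP-D3(BJ)/def2-SVP, in electronic energy in the gas phase, raises the barrier, counted from the separated molecules, by 8.6 kcal/mol. For the other basis set of this family, going from B3LYP-D3(BJ)/def2-SVP to B3LYP/6-31G(d)//B3LYP-D3(BJ)/def2-SVP, in electronic energy in the gas phase, raises the barrier, counted from the separated molecules, by 7.8 kcal/mol (this shift includes the effect of dropping the dispersion correction). Next in the series, going from B3LYP-D3(BJ)/def2-SVP to M06-2X/6-31G(d)//B3LYP-D3(BJ)/def2-SVP, in electronic energy in the gas phase, raises the barrier, counted from the separated molecules, by 4.2 kcal/mol. On the triple-zeta side, going from B3LYP-D3(BJ)/def2-SVP to M06-2X/def2-TZVP//B3LYP-D3(BJ)/def2-SVP, in electronic energy in the gas phase, raises the barrier, counted from the separated molecules, by 7.1 kcal/mol. For the remaining level, going from B3LYP-D3(BJ)/def2-SVP to ωB97X-D/def2-TZVP//B3LYP-D3(BJ)/def2-SVP, in electronic energy in the gas phase, raises the barrier, counted from the separated molecules, by 8.0 kcal/mol.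

Now the barriers, in the same order. At the level of the geometry the calculation gives an 11.2 kcal/mol barrier in electronic energy above the separated molecules at B3LYP-D3(BJ)/def2-SVP in the gas phase. The single points then yield a 19.7 kcal/mol barrier in electronic energy above the separated molecules at B3LYP/def2-SVP//B3LYP-D3(BJ)/def2-SVP in the gas phase. Next stands an 18.9 kcal/mol barrier in electronic energy above the separated molecules at B3LYP/6-31G(d)//B3LYP-D3(BJ)/def2-SVP in the gas phase. The following single point has a 15.4 kcal/mol barrier in electronic energy above the separated molecules at M06-2X/6-31G(d)//B3LYP-D3(BJ)/def2-SVP in the gas phase. Its partner comes out as an 18.2 kcal/mol barrier in electronic energy above the separated molecules at M06-2X/def2-TZVP//B3LYP-D3(BJ)/def2-SVP in the gas phase. The series closes with a 19.1 kcal/mol barrier in electronic energy above the separated molecules at ωB97X-D/def2-TZVP//B3LYP-D3(BJ)/def2-SVP in the gas phase.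

What does each level give for the energy of the whole step? The optimisation level finds a reaction energy of -65.0 kcal/mol in electronic energy between the separate, relaxed molecules of the two sides at B3LYP-D3(BJ)/def2-SVP in the gas phase. The single points provide a reaction energy of -56.4 kcal/mol in electronic energy between the separate, relaxed molecules of the two sides at B3LYP/def2-SVP//B3LYP-D3(BJ)/def2-SVP in the gas phase. Then comes a reaction energy of -57.6 kcal/mol in electronic energy between the separate, relaxed molecules of the two sides at B3LYP/6-31G(d)//B3LYP-D3(BJ)/def2-SVP in the gas phase. The computed value after that is a reaction energy of -67.9 kcal/mol in electronic energy between the separate, relaxed molecules of the two sides at M06-2X/6-31G(d)//B3LYP-D3(BJ)/def2-SVP in the gas phase. It is accompanied by a reaction energy of -62.1 kcal/mol in electronic energy between the separate, relaxed molecules of the two sides at M06-2X/def2-TZVP//B3LYP-D3(BJ)/def2-SVP in the gas phase. The remaining entry is a reaction energy of -65.0 kcal/mol in electronic energy between the separate, relaxed molecules of the two sides at ωB97X-D/def2-TZVP//B3LYP-D3(BJ)/def2-SVP in the gas phase.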